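What the forecaster could see was the step as drawn, the bonds that change, the level and the medium; what it could not see was any number from the calculation. The step runs `C[C:6]([CH:1]=[CH2:7])=[CH2:3].CN(C)C(=O)C[CH:8]=[O:5]>>CN(C)C(=O)C[C@H:8]1[CH2:3][C:6](C)=[CH:1][CH2:7][O:5]1`. The step drawn here, read from left to right, is a hetero-Diels-Alder reaction of a diene with a heterodienophile. Partner A is `[CH2:7]=[CH:1][C:6](=[CH2:3])C`, which bears C1, C3, C6 and C7, and partner B is `CN(C)C(=O)C[CH:8]=[O:5]`, which bears O5 and C8. Two bonds form, C3-C8 and C7-O5, C6-C1 rises to a double bond, C3-C6, C1-C7 and C8-O5 drop to single bonds, and a ring of six atoms closes. C6 carries the methyl group, and C8 carries the methylene that leads to the dimethylamide group.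

The first question is the height of the barrier. The forecaster reasoned that the aldehyde would react sluggishly with no acid catalyst present. The loss of translational and rotational entropy should then add a penalty to the electronic barrier.

The second question concerns the lengths of the forming bonds. The forecaster pictured C8 as the electrophilic end and O5 as the nucleophilic end. The forecaster reasoned that the methyl group on C6 would push electron density toward C3. C3-C8 should therefore be the shorter forming bond at the transition state, and C7-O5 should be the longer one.

The third question is where the transition state lies along the path. The forecaster judged the barrier and the overall reaction energy side by side, and it concluded that the transition state would be central.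

Now the calculation, starting from the geometry. The located saddle point has a single imaginary frequency of 529i cm-1, and the path has a single stage. The optimised transition state has C3-C8 measuring 2.02 Å at the transition state. The forecast of 2.02 Å for C3-C8 turned out exactly right, which counts as a hit. The other forming bond comes out with C7-O5 measuring 2.12 Å. The forecast of 2.30 Å for C7-O5 turned out 0.18 Å too long. The path ends with C3-C8 measuring 1.53 Å at the product end of the path and C7-O5 measuring 1.41 Å.

How far have the bonds come at the saddle point? By bond order is meant the Wiberg bond order in the IAO basis, at B3LYP-D3(BJ)/def2-SVP. The transition state carries C3-C8 with a bond order of 0.49 at the transition state and C7-O5 with a bond order of 0.31. Within partner A stand C6-C1 with a bond order of 1.36, C3-C6 with a bond order of 1.39 and C1-C7 with a bond order of 1.53. The aldehyde bond of partner B shows C8-O5 with a bond order of 1.44. C3-C8 has made 49% of its change in bond order, and C7-O5 has made 32% of its change in bond order. On average the two forming bonds stand at 40% of their change in bond order. The pair has a synchronicity of 0.79 at the transition state. On the position along the path, the blind forecast that the transition state would be central holds: the transition state is central.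

What remains is the energy. Here the level is ωB97M-V/def2-TZVP//B3LYP-D3(BJ)/def2-SVP in the gas phase, energies are told in free energy (harmonic, 1 M) and a barrier is measured from the separated molecules, save where something else is named. Across the whole step the calculation gives a reaction energy that comes to -12.0 kcal/mol in free energy (harmonic, 1 M) between the separate, relaxed molecules of the two sides at ωB97M-V/def2-TZVP//B3LYP-D3(BJ)/def2-SVP in the gas phase. On the orbitals, the gap from the HOMO of partner A to the LUMO of partner B at B3LYP-D3(BJ)/def2-SVP, 5.3 eV, is smaller than the gap from the HOMO of partner B to the LUMO of partner A at B3LYP-D3(BJ)/def2-SVP, 5.9 eV. As to the cost of reshaping the partners, the electronic distortion energy of partner B at B3LYP-D3(BJ)/def2-SVP in the gas phase, 17.3 kcal/mol, is smaller than that of partner A, 26.4 kcal/mol. The 26.4 kcal/mol of electronic energy to distort partner A, the 17.3 kcal/mol of electronic energy to distort partner B and the electronic interaction energy of -27.3 kcal/mol between them add up to the barrier of 16.4 kcal/mol in electronic energy above the separated molecules at B3LYP-D3(BJ)/def2-SVP in the gas phase. Turning to free energy, one set of structures, the saddle point and the minima on both sides as optimised at B3LYP-D3(BJ)/def2-SVP, gives a barrier in free energy (harmonic, 1 M) above the separated molecules in the gas phase of 29.3 kcal/mol at B3LYP-D3(BJ)/def2-SVP, 27.5 kcal/mol at PBE0-D3(BJ)/def2-SVP, 35.7 kcal/mol at ωB97X-D/6-311+G(d,p), 37.2 kcal/mol at ωB97X-D/def2-TZVP and 35.8 kcal/mol at ωB97M-V/def2-TZVP. The blind forecast of 29.0 kcal/mol for the barrier in free energy (harmonic, 1 M) above the separated molecules at ωB97M-V/def2-TZVP//B3LYP-D3(BJ)/def2-SVP in the gas phase turned out 6.8 kcal/mol too low.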